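`CN(C)C(=O)[C:6]1=[C:8](C(F)(F)F)[CH2:3][N:5]=[N:1][CH2:9]1`

I look at the ring first. C6 carries the dimethylamide group. C8, its partner in the carbon-carbon double bond, carries the trifluoromethyl group. C3 and C9 are methylene carbons. Each of them links the carbon part of the ring to one nitrogen of the double bond N1-N5. The ring has six atoms. I write the step down: `CN(C)C(=O)[C:6]1=[C:8](C(F)(F)F)[CH2:3][N:5]=[N:1][CH2:9]1>>CN(C)C(=O)[C:6]([C:8](C(F)(F)F)=[CH2:3])=[CH2:9].[N:5]#[N:1]`. As drawn, from left to right, this step is a retro-Diels-Alder loss of dinitrogen from a 3,6-dihydropyridazine to a diene.

Now I go through the bonds. C3-N5 breaks. C9-N1 breaks. C3-C8 rises to a double bond. C6-C9 rises to a double bond. C8-C6 drops to a single bond. N1-N5 becomes the triple bond of dinitrogen.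

What would one guess from this alone? The forecaster pictured a synchronous cleavage of both carbon-nitrogen bonds. It pictured six electrons moving around the ring. The forecaster reasoned that neither group touched the breaking bonds. Their effect on the barrier should be small. The barrier should stay near that of the bare ring. The forecaster argued that the new nitrogen-nitrogen triple bond should outweigh all that is lost. The step should run strongly downhill.

I need energies now. The level is ωB97M-V/def2-TZVP//B3LYP-D3(BJ)/def2-SVP in the gas phase and the energies are given in electronic energy, unless something else is named; a barrier is counted from the reactant at its lowest located minimum. The calculation gives a barrier in electronic energy above the reactant at its lowest located minimum at ωB97M-V/def2-TZVP//B3LYP-D3(BJ)/def2-SVP in the gas phase that comes to 14.0 kcal/mol. The blind forecast of 32.0 kcal/mol for the barrier in electronic energy above the reactant at its lowest located minimum at ωB97M-V/def2-TZVP//B3LYP-D3(BJ)/def2-SVP in the gas phase lies 18.0 kcal/mol over the calculated value.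

That is one number for the saddle point, and I have others to go through. Now I have a barrier in electronic energy with zero-point energy above the reactant at its lowest located minimum at ωB97M-V/def2-TZVP//B3LYP-D3(BJ)/def2-SVP in the gas phase that comes to 12.0 kcal/mol. Next I find a barrier in enthalpy above the reactant at its lowest located minimum at ωB97M-V/def2-TZVP//B3LYP-D3(BJ)/def2-SVP in the gas phase that comes to 12.2 kcal/mol. The harmonic treatment yields a barrier in free energy (harmonic, 1 atm) above the reactant at its lowest located minimum at ωB97M-V/def2-TZVP//B3LYP-D3(BJ)/def2-SVP in the gas phase that comes to 11.8 kcal/mol.

The low modes need a word. In the treatment after Grimme, each vibration's entropy lies between that of a harmonic oscillator and that of a free rotor, and the softer the vibration, the closer it comes to the rotor, while zero-point energy and enthalpy stay harmonic. With that treatment I get a barrier in free energy (low modes after Grimme, 1 atm) above the reactant at its lowest located minimum at ωB97M-V/def2-TZVP//B3LYP-D3(BJ)/def2-SVP in the gas phase that comes to 11.9 kcal/mol.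

I change the standard state next. The harmonic treatment now yields a barrier in free energy (harmonic, 1 M) above the reactant at its lowest located minimum at ωB97M-V/def2-TZVP//B3LYP-D3(BJ)/def2-SVP in the gas phase that comes to 11.8 kcal/mol. With the low modes after Grimme I arrive at a barrier in free energy (low modes after Grimme, 1 M) above the reactant at its lowest located minimum at ωB97M-V/def2-TZVP//B3LYP-D3(BJ)/def2-SVP in the gas phase that comes to 11.9 kcal/mol.

From where do I count? So far I have counted from the reactant at its lowest located minimum. The minimum at the reactant end of the path is a starting point of its own. Counted from there, I write down a barrier in electronic energy above the minimum at the reactant end of the path at ωB97M-V/def2-TZVP//B3LYP-D3(BJ)/def2-SVP in the gas phase that comes to 14.0 kcal/mol.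

Where does the step lead? The path closes on a -34.8 kcal/mol reaction energy in electronic energy between the minima at the two ends of the path at ωB97M-V/def2-TZVP//B3LYP-D3(BJ)/def2-SVP in the gas phase. The geometry method has a -29.9 kcal/mol reaction energy in electronic energy between the minima at the two ends of the path at B3LYP-D3(BJ)/def2-SVP in the gas phase. The two sides also show a -34.1 kcal/mol reaction energy in electronic energy between the separate, relaxed molecules of the two sides at ωB97M-V/def2-TZVP//B3LYP-D3(BJ)/def2-SVP in the gas phase. The blind forecast of -40.0 kcal/mol for the reaction energy in electronic energy between the separate, relaxed molecules of the two sides at ωB97M-V/def2-TZVP//B3LYP-D3(BJ)/def2-SVP in the gas phase lies 5.9 kcal/mol under the calculated value.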